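`C[B:1](C)[O:7][CH:9]=[CH2:4].COC(=O)OC[CH:3]=[O:2]`

The ring where the bonds change has six atoms, in this order: B1, O2, C3, C4, C9, O7, and back to B1. The reaction as drawn is `C[B:1](C)[O:7][CH:9]=[CH2:4].COC(=O)OC[CH:3]=[O:2]>>COC(=O)OC[C@H:3]([CH2:4][CH:9]=[O:7])[O:2][B:1](C)C`. As drawn, from left to right, this step is an aldol addition of a boron enolate to an aldehyde over a ring of six in which boron passes from the enolate's oxygen to the aldehyde's.

Left side, two molecules. The boron enolate is `[CH2:4]=[CH:9][O:7][B:1](C)C`: O7 is bound to B1, which carries two methyl groups, and to C9, which is double-bonded to the terminal methylene carbon C4. The aldehyde is `COC(=O)OC[CH:3]=[O:2]`: C3 is its carbonyl carbon and O2 its oxygen, and C3 carries one hydrogen and a methylene group that links it through oxygen to a methyl carbonate group.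

Right side, one molecule: `COC(=O)OC[C@H:3]([CH2:4][CH:9]=[O:7])[O:2][B:1](C)C`. It is an aldehyde as well, with C9 as the carbonyl carbon and O7 as its oxygen, and O2 on C3 is now bound to B1.

Two bonds are new on the product side, C4-C3 and B1-O2, and one is lost, O7-B1. C9-O7 rises to a double bond. C4-C9 drops to a single bond, and O2-C3 drops to a single bond too. C3 is a stereocentre on the product side, and the drawing gives it one configuration.

For both reaction energies the reactant side's energy is taken off the product side's: a difference between the separate, relaxed molecules of the two sides; the class is one in which two molecules become one; the level is B3LYP-D3(BJ)/def2-SVP in the gas phase, for geometries and harmonic frequencies too; for the free energies every species is an ideal gas at 1 atm and 298.15 K; the entropy term is minus the temperature times the change of entropy, product side less reactant side, a plus sign for entropy lost. For this step the calculation gives a reaction energy of -32.3 kcal/mol in electronic energy and of -16.0 kcal/mol in free energy: its correction is +16.3 kcal/mol. Two molecules end as one, so free motion has turned into vibration: the entropy term alone comes to +13.3 kcal/mol; zero-point energy and thermal enthalpy make up the other +3.0 kcal/mol of the correction. Leaving the class aside and counting all 30,148 computed steps in which two molecules become one, none larger than 28 non-hydrogen atoms, the median of the corrections is +18.1 kcal/mol and four in five fall between +16.0 kcal/mol and +19.8 kcal/mol; where no class is known, the rule by the count of molecules serves: add 18.1 kcal/mol to the electronic reaction energy and keep a margin of 2.1 kcal/mol. The margin is too narrow for some kinds of joining, though, whose correction is only about 15 kcal/mol. Counting this class alone, 70 steps give a median correction of +16.3 kcal/mol, four in five between +15.0 kcal/mol and +16.9 kcal/mol; the step told here stands inside that range. For a further step of the class: add 16.3 kcal/mol to its electronic reaction energy to obtain the one in free energy; margin 1.3 kcal/mol, the greatest distance from the median inside that range; at least four in five of the counted steps lie within it; what the margin covers is the correction's spread, not the error of a reaction energy. Worked on this step, the rule by the count of molecules gives -14.2 kcal/mol; the calculation has -16.0 kcal/mol; the two lie 1.8 kcal/mol apart, inside the count's margin of 2.1 kcal/mol. The class's rule on this step: -32.3 kcal/mol plus 16.3 kcal/mol gives -16.0 kcal/mol, which is the computed value to the tenth; of the two the class's rule lands nearer.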